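Here is the step on the board, and you begin with the groups on its reacting atoms: `C[N@+:2](c1cccc([N+](=O)[O-])c1)([CH2:8][C:1]#[CH:7])[O-:5]>>C[N:2](c1cccc([N+](=O)[O-])c1)[O:5][CH:7]=[C:1]=[CH2:8]`. The step drawn here, read from left to right, is a [2,3] shift of propargylamine N-oxides to O-allenyl hydroxylamines.

What do you see at N2 in the reactant? Four groups: a methyl group, a phenyl ring with a nitro group meta to N2, the methylene carbon C8 and the oxygen O5. N2 carries a formal positive charge and O5 a formal negative charge, and O5 is bonded to N2 alone. What lies beyond C8? C8 bears two hydrogens and is joined by a single bond to C1. C1 in turn is joined by a triple bond to C7, the end of the chain, which bears one hydrogen.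

Which bonds change? The C8-N2 bond breaks, and C7-O5 forms, a new bond between the oxygen and the terminal alkyne carbon. Now look along the three carbons: C1-C8 rises to a double bond, and the C7-C1 triple bond drops to a double bond.

What is new in the product? O5 is now bonded to N2 and C7, and neither N2 nor O5 carries a formal charge. The three carbons are an allene with C1 at its centre: C7 bears O5 and one hydrogen, and C8 is a methylene end.

Both barriers start from the reactant at its lowest located minimum; B3LYP-D3(BJ)/def2-SVP is the level of geometries, harmonic frequencies and energies alike; the gas is ideal, 1 atm, 298.15 K; in this class one molecule passes through the saddle point. From electronic to Gibbs free energy a barrier adds three changes: zero-point energy, thermal enthalpy, and entropy times minus the temperature. In electronic energy the barrier is 12.8 kcal/mol, in free energy 10.8 kcal/mol: this step's correction comes to -2.0 kcal/mol. The entropy term alone comes to -0.3 kcal/mol: a single molecule keeps its translation and nearly all its rotation on the way to the saddle point. 36 steps of the class are counted: their median correction is -1.8 kcal/mol, and four of five run from -2.1 kcal/mol to -0.8 kcal/mol; this step's correction lies inside that range. The electronic barrier of a further step, lowered by 1.8 kcal/mol, estimates the barrier in free energy; the margin, 1.0 kcal/mol, was enough for at least four in five counted steps. Here: 11.0 kcal/mol with the median correction, 10.8 kcal/mol by the calculation: 0.2 kcal/mol apart, inside the margin. On the same geometries the more reliable ωB97M-V/def2-TZVP gives this step an electronic barrier of 22.6 kcal/mol.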